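Note to self: start with what sits at the reacting atoms, as drawn in `Cc1cccc([C:4]#[N+:9][S-:8])c1.CC(=O)[C:3]#[CH:7]>>CC(=O)[c:3]1[s:8][n:9][c:4](-c2cccc(C)c2)[cH:7]1`. As drawn, from left to right, this step is a 1,3-dipolar cycloaddition of a nitrile sulfide to an alkyne. On the left, the nitrile sulfide `Cc1cccc([C:4]#[N+:9][S-:8])c1` is a chain of three atoms: C4, N9 and S8. C4 is triple-bonded to N9 and also carries an aryl group, a phenyl ring with a methyl group meta to the carbon attached to C4. N9 has a formal plus charge and S8 a formal minus charge, and S8 is the end of the chain, with no other substituent. The alkyne `[CH:7]#[C:3]C(C)=O` is a methyl ketone: its acetyl group is bonded directly to C3, through the carbonyl carbon. C7, the other alkyne carbon, carries a hydrogen and nothing else. On the right stands one molecule, `CC(=O)[c:3]1[cH:7][c:4](-c2cccc(C)c2)[n:9][s:8]1`, and both reactants are wholly contained in it, with no atom left over. It is an isothiazole, a five-membered ring with an acetyl group and an aryl group as substituents, and it has no formal charges. Two bonds are new on the product side. C4-C7 forms between the aryl-bearing carbon and the hydrogen-bearing alkyne carbon. S8-C3 forms between the sulfur and the acetyl-bearing carbon. No bond is gone outright. C4-N9 is drawn triple on the left and as a ring bond on the right, and the same goes for C7-C3. The geometries come from B3LYP-D3(BJ)/def2-SVP and stay the same at both levels; by reaction energy is meant the difference between the separate, relaxed molecules of the two sides; the comparison is of electronic energies in the gas phase. For this step the calculation gives a reaction energy of -84.5 kcal/mol at B3LYP-D3(BJ)/def2-SVP and of -89.8 kcal/mol at ωB97M-V/def2-TZVP: a shift of -5.3 kcal/mol. For this class (396 counted steps), shifts run from -8.3 kcal/mol to -4.7 kcal/mol in eight cases of ten, with a median of -6.5 kcal/mol; among those counted, this step lies inside that span. Given a further step of the class, take 6.5 kcal/mol off its reaction energy at B3LYP-D3(BJ)/def2-SVP to estimate the one at ωB97M-V/def2-TZVP, allowing 1.8 kcal/mol, that span's farthest reach from its median; such a margin covers the move from one level to the other and says nothing of the error left at the second. Applied to this step, the rule turns -84.5 kcal/mol into -91.0 kcal/mol (less 6.5 kcal/mol), where ωB97M-V/def2-TZVP gives -89.8 kcal/mol; the difference, 1.2 kcal/mol, is inside the margin.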